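Question: which bonds change in the step `C[C:6]#[C:8]C.FC(F)O[BH:9]OC(F)F>>C/[C:6](=[CH:8]\C)[B:9](OC(F)F)OC(F)F`, and what barrier does the calculation give for it?

Each alkyne carbon of `C[C:6]#[C:8]C`, C6 and C8, carries one methyl group, and the two ends of the molecule are alike as drawn. In the borane `FC(F)O[BH:9]OC(F)F`, B9 carries H9 and two difluoromethoxy groups, each bound to boron through its oxygen, which gives boron three neighbours. The step drawn here, read from left to right, is a hydroboration of an alkyne by a free monomeric borane, boron and hydrogen adding to one side over four centres.

The four centres are C6, C8, B9 and H9. Two bonds form and one breaks: C6-B9 forms between an alkyne carbon and boron, C8-H9 forms at the other alkyne carbon, and B9-H9 breaks, which takes the hydrogen from boron to carbon. In the product `C/[CH:8]=[C:6](\C)[B:9](OC(F)F)OC(F)F`, C6-C8 is drawn as a double bond, where the alkyne has a triple bond. C6 now bears boron beside its methyl group, C8 bears the former H9 beside its methyl group, and the two methyl groups stand cis across the double bond.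

Both barriers are electronic energies in the gas phase, counted from the separated molecules, on geometries from B3LYP-D3(BJ)/def2-SVP. Between B3LYP-D3(BJ)/def2-SVP and ωB97M-V/def2-TZVP this step's barrier moves by +3.4 kcal/mol: from 12.1 kcal/mol to 15.5 kcal/mol. Of its class 126 steps are computed alike: for them that move has a median of +2.0 kcal/mol, and eight of ten lie between +1.1 kcal/mol and +3.4 kcal/mol: this step lies at the upper edge of that span. Add the class's median to a barrier at B3LYP-D3(BJ)/def2-SVP: in eight of ten or more of these steps the sum lay within 1.4 kcal/mol of the barrier at ωB97M-V/def2-TZVP; on a next step of the class allow for as much. Before anything is added, this step's two barriers stand 3.4 kcal/mol apart; the sum comes to 14.1 kcal/mol with the median, 1.4 kcal/mol away: within the allowance. This step is itself among the 126 steps counted.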